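Which bonds change in the step `COC(=O)C[C-:7]([N+:3]#[C:2]C)[C:4](C)=[O:6]>>COC(=O)C[c:7]1[n:3][c:2](C)[o:6][c:4]1C`, and how does the shift of its computed barrier stand within its class?

As drawn, from left to right, this step is a ring closure of a C-acyl nitrile ylide to an oxazole.

In the reactant, C7 carries the formal negative charge and three substituents: N3, which bears the formal positive charge; the acetyl carbon C4; and a methylene group bearing a methyl ester. N3 is triply bonded to C2, and C2 carries a methyl group. C4 carries a methyl group of its own and is double-bonded to O6. The one bond that forms is C2-O6, and it closes the five-membered oxazole ring, in which O6 stands between C2 and C4. C4-O6 drops to a single bond. C7-C4 rises to a double bond. In the Kekulé drawing of the oxazole, C2-N3 drops from a triple bond to a double bond. The product has no formal charge on N3 or on C7, and its methylene group stands on the ring carbon C7, next to N3.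

The zero of every barrier is the reactant at its lowest located minimum; a solvent model enters by single points alone, on the geometries optimised in the gas phase; every barrier here is an electronic energy at B3LYP-D3(BJ)/def2-SVP. From the gas phase to a conductor-like polarizable continuum model of toluene this step's barrier goes from 5.0 kcal/mol to 4.9 kcal/mol; that makes a shift of -0.1 kcal/mol. With 38 steps of this class counted, the shifts centre on a median of +0.6 kcal/mol, with eight of ten inside +0.3 kcal/mol to +0.9 kcal/mol; this step is one of the counted; it lies below that span. Should a further step of the class come up, the estimate of the barrier in the conductor-like model of toluene is the value in the gas phase plus 0.6 kcal/mol, the margin being 0.3 kcal/mol (so far does the span reach from its median); the margin speaks of the shift alone and leaves open whether the continuum model is right. Worked through for this step, 5.0 kcal/mol plus 0.6 kcal/mol equals 5.6 kcal/mol, and the calculation in the conductor-like model of toluene has 4.9 kcal/mol; the two lie 0.7 kcal/mol apart, outside the margin; had nothing been added, only 0.1 kcal/mol would lie between the two: this step is served better without the rule.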